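Which groups sit on the reacting atoms of `[CH2:4]=[N+:9]=[N-:1].CC(C)(C)/[CH:5]=[CH:6]/[N+](=O)[O-]>>CC(C)(C)[C@@H:5]1[N:1]=[N:9][CH2:4][C@H:6]1[N+](=O)[O-]`? In the alkene, C5 carries a tert-butyl group and one hydrogen, and C6 carries a nitro group and one hydrogen. As drawn, these two groups stand on opposite sides of the C6-C5 double bond. In the diazomethane, C4 is a methylene end with two hydrogens, N9 is the central nitrogen with a formal positive charge, and N1 is the terminal nitrogen with a formal negative charge and no substituent.

The step drawn here, read from left to right, is a 1,3-dipolar cycloaddition of a diazo compound to an alkene.

Which atoms of the two molecules become joined? The methylene end C4 attaches to C6, the carbon with the nitro group, and C4-C6 is a new bond. The terminal nitrogen N1 attaches to C5, the carbon with the tert-butyl group, and N1-C5 is a new bond.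

What becomes of the bonds already present between the reacting atoms? C4-N9 drops to a single bond, and C6-C5 drops to a single bond. N9-N1 is drawn as a double bond on both sides of the arrow.

What is new in the product? It holds a ring of five atoms, in which C5 bears the tert-butyl group and C6 the nitro group, both now drawn as stereocentres. C4 is a methylene between N9 and C6. N9 and N1 carry no formal charge.

On geometries from B3LYP-D3(BJ)/def2-SVP throughout: electronic energies in the gas phase, with barriers from the separated molecules.

Between M06-2X/def2-TZVP and ωB97M-V/def2-TZVP this step's barrier moves by -1.1 kcal/mol: from 14.2 kcal/mol to 13.1 kcal/mol.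

Its class, 633 steps computed alike, has a median of -1.5 kcal/mol for that change, with eight of ten from -2.0 kcal/mol to -0.9 kcal/mol: this step lies inside that span.

Add the class's median to a barrier at M06-2X/def2-TZVP: in eight of ten or more of these steps the sum lay within 0.6 kcal/mol of the barrier at ωB97M-V/def2-TZVP; on a next step of the class allow for as much.

For this step too the sum came within the allowance: 12.7 kcal/mol, 0.4 kcal/mol from its barrier at ωB97M-V/def2-TZVP.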